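For the step `Fc1ccc([N:1]=[N+:8]=[N-:7])cc1.C[C:4]#[CH:6]>>C[c:4]1[n:1](-c2ccc(F)cc2)[n:8][n:7][cH:6]1`, what barrier does each level of theory give on one set of optimised structures, and how far apart do the values lie?

The ring in which the bonds change holds five atoms at the saddle point: N1, N8 and N7 of the azide chain, with C4 and C6 of the triple bond. In the azide, N1 bears the fluorophenyl group, N7 is the free end of the chain, and N8 stands between them. In the alkyne, C4 bears the methyl group and C6 bears a hydrogen. Two bonds form, N1-C4 and N7-C6, and they close the ring of the drawn product, where the methyl group on C4 stands next to the fluorophenyl group on N1. The step drawn here, read from left to right, is a 1,3-dipolar cycloaddition of an azide to an alkyne.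

Each level has two numbers to offer for this step: the barrier and the reaction energy. What are they at the level of the optimisation, and what do the single points give? The saddle point and the minima on both sides were optimised at B3LYP-D3(BJ)/def2-SVP, and every other level below is a single point on those structures. In what comes, energies are given in electronic energy at B3LYP-D3(BJ)/def2-SVP in the gas phase and a barrier is counted from the separated molecules, unless something else is named.

Crossing the saddle point costs a barrier of 14.3 kcal/mol at B3LYP-D3(BJ)/def2-SVP in the gas phase, in electronic energy, above the separated molecules. For the whole step the calculation has a reaction energy of -69.7 kcal/mol at B3LYP-D3(BJ)/def2-SVP in the gas phase, in electronic energy, between the separate, relaxed molecules of the two sides.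

The first single point changes the basis set alone. What does it give for the same saddle point? It returns a barrier of 17.6 kcal/mol at B3LYP-D3(BJ)/def2-TZVP//B3LYP-D3(BJ)/def2-SVP in the gas phase, in electronic energy, above the separated molecules. The whole step then comes out with a reaction energy of -62.7 kcal/mol at B3LYP-D3(BJ)/def2-TZVP//B3LYP-D3(BJ)/def2-SVP in the gas phase, in electronic energy, between the separate, relaxed molecules of the two sides. Going from B3LYP-D3(BJ)/def2-SVP to B3LYP-D3(BJ)/def2-TZVP//B3LYP-D3(BJ)/def2-SVP, in electronic energy in the gas phase, raises the barrier, counted from the separated molecules, by 3.3 kcal/mol.

The second single point keeps the basis set of the optimisation and changes the functional. Here the calculation arrives at a barrier of 14.4 kcal/mol at PBE0-D3(BJ)/def2-SVP//B3LYP-D3(BJ)/def2-SVP in the gas phase, in electronic energy, above the separated molecules. The whole step carries a reaction energy of -78.7 kcal/mol at PBE0-D3(BJ)/def2-SVP//B3LYP-D3(BJ)/def2-SVP in the gas phase, in electronic energy, between the separate, relaxed molecules of the two sides. Going from B3LYP-D3(BJ)/def2-SVP to PBE0-D3(BJ)/def2-SVP//B3LYP-D3(BJ)/def2-SVP, in electronic energy in the gas phase, moves the barrier, counted from the separated molecules, by 0.1 kcal/mol: the two values count as about the same.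

The third single point has another functional and another basis set. What remains of the numbers there? This level's answer for the saddle point is a barrier of 22.0 kcal/mol at ωB97X-D/def2-TZVP//B3LYP-D3(BJ)/def2-SVP in the gas phase, in electronic energy, above the separated molecules. For the whole step it has a reaction energy of -69.7 kcal/mol at ωB97X-D/def2-TZVP//B3LYP-D3(BJ)/def2-SVP in the gas phase, in electronic energy, between the separate, relaxed molecules of the two sides. Going from B3LYP-D3(BJ)/def2-SVP to ωB97X-D/def2-TZVP//B3LYP-D3(BJ)/def2-SVP, in electronic energy in the gas phase, raises the barrier, counted from the separated molecules, by 7.7 kcal/mol.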